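`O=[C:5]([CH:6]=[N+:9]=[N-:8])[CH2:7]C1OCCO1>>[N:8]#[N:9].O=[C:5]=[CH:6][CH2:7]C1OCCO1`

`O=[C:5]([CH:6]=[N+:9]=[N-:8])[CH2:7]c1ccccn1>>[N:8]#[N:9].O=[C:5]=[CH:6][CH2:7]c1ccccn1`

Taken from left to right as drawn, each of the two reactions is a Wolff rearrangement.

Same in both: one molecule on the left-hand side, a diazo ketone. Its carbonyl carbon C5 is bonded to the diazo carbon C6 and to the methylene carbon C7, and C6 carries the chain N9 and N8. Same in both again: two molecules on the right-hand side. One is dinitrogen, made of N8 and N9. The other is a ketene, with C5 bearing its oxygen and doubly bonded to C6, and with C7 bonded to C6.

The bond changes read alike in the two reactions. New on the right: C7-C6. Gone from the left: C7-C5 and C6-N9. C5-C6 rises to a double bond, and N9-N8 is drawn double on the left and triple on the right.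

The one group that changes is the substituent on C7. In the 1,3-dioxolan-2-yl member it is a five-membered ring with two oxygens, attached through the ring carbon between them. In the 2-pyridyl member it is a six-membered ring with one nitrogen, attached through the ring carbon next to that nitrogen. On both sides, either group sits directly on C7, itself an atom whose bonds change: on the left C7 links it to C5, on the right to C6.

The same structures, those optimised at B3LYP-D3(BJ)/def2-SVP, are used at both levels; for both members the reaction energy is taken between the separate, relaxed molecules of the two sides, right-hand side less left-hand side; lower means more negative or less positive, and a lower member is named only where the two differ by more than 1.0 kcal/mol; the reaction energies compared are electronic ones, for the gas phase.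

At B3LYP-D3(BJ)/def2-SVP the reaction energy of the 1,3-dioxolan-2-yl member is -23.7 kcal/mol and that of the 2-pyridyl member -19.5 kcal/mol: the 1,3-dioxolan-2-yl member is lower in reaction energy by 4.2 kcal/mol.

The 1,3-dioxolan-2-yl member's reaction energy at B3LYP-D3(BJ)/def2-TZVP amounts to -28.7 kcal/mol, the 2-pyridyl member's to -25.6 kcal/mol: a difference of 3.1 kcal/mol, and the 1,3-dioxolan-2-yl member lies lower.

The difference, the 2-pyridyl member's reaction energy less the 1,3-dioxolan-2-yl member's, is itself a reaction energy: that of a formal exchange, the 2-pyridyl member's reaction run forwards and the 1,3-dioxolan-2-yl member's run backwards.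

The step from B3LYP-D3(BJ)/def2-SVP to B3LYP-D3(BJ)/def2-TZVP changes the reaction energy of the 1,3-dioxolan-2-yl member by -5.0 kcal/mol and that of the 2-pyridyl member by -6.1 kcal/mol: the difference goes from +4.2 kcal/mol to +3.1 kcal/mol, a change of 1.1 kcal/mol.

In this class, where 135 pairs of 108 reactions are counted, a pair's difference changes by a median of 0.4 kcal/mol, against 5.7 kcal/mol for a reaction energy alone, both as sizes; in eight pairs out of ten the change is 0.8 kcal/mol or less; for the 63 pairs that can be ranked at B3LYP-D3(BJ)/def2-SVP, the ranking at B3LYP-D3(BJ)/def2-TZVP is the same in 53, reversed in none and too close to call in 10; the pairs counted for the class include this pair.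

In the case of one more pair from this class, take the difference at B3LYP-D3(BJ)/def2-TZVP to be its value at B3LYP-D3(BJ)/def2-SVP: within 0.8 kcal/mol of that value eight times out of ten; in 53 of the 63 ranked pairs the lower member stays the same; for a single reaction energy the median shift is 5.7 kcal/mol: at least twice a difference's 0.4 kcal/mol; the counts compare one setting with the other and give no verdict on either level.

For this pair the rule is off by 1.1 kcal/mol, a miss outside the 0.8 kcal/mol that covers eight pairs in ten; the 1,3-dioxolan-2-yl member stays the lower member, at B3LYP-D3(BJ)/def2-SVP and at B3LYP-D3(BJ)/def2-TZVP.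

How often such an estimate holds was counted on some computed cases of the class; for further cases it may hold less often.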